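`Brc1ccc([C:8]([CH:7]=[C:2]=[O:5])=[O:3])cc1.C[C:1]#[CH:4]`

Which bonds have to be made and which have to be broken among O3, C1, C2 and C4? Read them off the drawing with me: `Brc1ccc([C:8]([CH:7]=[C:2]=[O:5])=[O:3])cc1.C[C:1]#[CH:4]>>C[c:1]1[o:3][c:8](-c2ccc(Br)cc2)[cH:7][c:2](=[O:5])[cH:4]1`. The step drawn here, read from left to right, is a [4+2] cycloaddition of an alpha-oxoketene with an alkyne to a 4H-pyran-4-one.

On the left you have two molecules. One is a ketene: C2 is its central carbon, double-bonded to O5 on one side and to C7 on the other. C7 carries one hydrogen and is joined to C8, a ketone carbon with its double bond to O3. C8 also bears a phenyl ring with bromine in the para position. The other molecule is propyne: C1 and C4 share the triple bond, C1 carries the methyl group, and C4 carries one hydrogen.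

What is new on the right? You find two new bonds: O3-C1 forms, and C2-C4 forms. And what is gone? No pair of bonded atoms comes apart; you see bond orders change instead. O3-C8 drops to a single bond. C7-C2 drops to a single bond. C8-C7 rises to a double bond. The triple bond C1-C4 is drawn as a double bond in the product.

What do you have on the right, then? It is a single molecule with a six-membered ring of five carbons and one oxygen. Follow the ring from O3: C1, C4, C2, C7, C8, and back to O3. Which end of the alkyne meets which atom? The methyl-bearing C1 is bonded to O3, and the hydrogen-bearing C4 to C2, which is a ring ketone carbon.

Reaction energies are differences between the separate, relaxed molecules of the two sides; the geometries come from B3LYP-D3(BJ)/def2-SVP and stay the same at both levels; the comparison is of electronic energies in the gas phase. This step's reaction energy reads -57.7 kcal/mol at B3LYP/def2-SVP and -63.6 kcal/mol at B3LYP-D3(BJ)/def2-SVP, a shift of -5.9 kcal/mol. Over 277 counted steps of this class, shifts run from -7.2 kcal/mol to -4.8 kcal/mol in eight cases of ten, with a median of -6.0 kcal/mol; this step, one of those counted, lies inside that span. On a further step of the class, take 6.0 kcal/mol off the value at B3LYP/def2-SVP, and the result estimates that step's reaction energy at B3LYP-D3(BJ)/def2-SVP, give or take 1.2 kcal/mol, as far as that span reaches from the median; the margin tells how well the one level can stand in for the other in this class, not how accurate either is. Worked on this step, -57.7 kcal/mol less 6.0 kcal/mol makes -63.7 kcal/mol; at B3LYP-D3(BJ)/def2-SVP the calculation gives -63.6 kcal/mol, a gap of 0.1 kcal/mol, inside the margin.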